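Before any energy is quoted, what do the drawn structures say? The reactant `[H]/N=[CH:9]\[CH2:6][C:1](=O)[OH:2]` is a short chain. The methylene carbon C6 stands in the middle, bonded on one side to the imine carbon C9 and on the other to the carboxyl carbon C1. C1 bears a carbonyl oxygen and the hydroxyl oxygen O2. C9 bears a hydrogen and is doubly bonded to a nitrogen that has a hydrogen of its own.

The products are `O=[C:1]=[CH2:6]` and `[H]/N=[CH:9]\[OH:2]`. Reading the labels across, the hydroxyl group has changed its carbon. C9-O2 forms. C6-C9 breaks, and C1-O2 breaks. C6-C1, drawn single in the reactant, rises to a double bond in the ketene fragment. At the saddle point the reacting atoms C9, C6, C1 and O2 form a ring of four atoms.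

The saddle point and the minima on both sides of it were optimised at B3LYP-D3(BJ)/def2-SVP; every other level enters as a single point on those geometries. What has to be fixed before a number means anything? The convention: unless something else is named, an energy here is an electronic energy at B3LYP-D3(BJ)/def2-SVP in the gas phase, and a barrier is counted from the minimum at the reactant end of the path.

How high is the barrier for this exchange, and how much does the answer depend on the level that is asked? In the calculation, on the geometries optimised at B3LYP-D3(BJ)/def2-SVP, the saddle point's and those of the minima on both sides, the barrier in electronic energy above the minimum at the reactant end of the path in the gas phase comes to 81.0 kcal/mol at B3LYP-D3(BJ)/def2-SVP, 81.9 kcal/mol at B3LYP/def2-SVP and 83.2 kcal/mol at M06-2X/def2-TZVP.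

What does the step cost between its two ends? At the geometry's own level the result is a 31.6 kcal/mol reaction energy in electronic energy between the minima at the two ends of the path at B3LYP-D3(BJ)/def2-SVP in the gas phase. With the dispersion term left out comes a 29.8 kcal/mol reaction energy in electronic energy between the minima at the two ends of the path at B3LYP/def2-SVP//B3LYP-D3(BJ)/def2-SVP in the gas phase. The third level yields a 30.2 kcal/mol reaction energy in electronic energy between the minima at the two ends of the path at M06-2X/def2-TZVP//B3LYP-D3(BJ)/def2-SVP in the gas phase.

Now the shifts of the barrier against the geometry's own level, in the same order. What does the dispersion term do at this saddle point? Here, at B3LYP-D3(BJ)/def2-SVP, in electronic energy, the D3(BJ) dispersion term moves the barrier, counted from the minimum at the reactant end of the path, by 0.9 kcal/mol, which counts as about the same. And what does the change to the third level do? For this one saddle point, going from B3LYP-D3(BJ)/def2-SVP to M06-2X/def2-TZVP//B3LYP-D3(BJ)/def2-SVP, in electronic energy in the gas phase, raises the barrier, counted from the minimum at the reactant end of the path, by 2.2 kcal/mol.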